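The frontier orbital energies of the two molecules in `C[N-:8][N+:1]#[C:7]C(F)(F)F.COC(=O)[C:5](c1ccco1)=[O:3]>>COC(=O)[C@@:5]1(c2ccco2)[N:8](C)[N:1]=[C:7](C(F)(F)F)[O:3]1` open the analysis of this step. The step drawn here, read from left to right, is a 1,3-dipolar cycloaddition of a nitrile imine to a carbonyl group. Partner A is `C[N-:8][N+:1]#[C:7]C(F)(F)F`, which bears N1, C7 and N8, and partner B is `COC(=O)[C:5](=[O:3])c1ccco1`, which bears O3 and C5. Partner A has the HOMO of partner A at -7.0 eV at B3LYP-D3(BJ)/def2-SVP and the LUMO of partner A at -1.4 eV at B3LYP-D3(BJ)/def2-SVP. Partner B has the HOMO of partner B at -6.9 eV at B3LYP-D3(BJ)/def2-SVP and the LUMO of partner B at -2.2 eV at B3LYP-D3(BJ)/def2-SVP. Two pairings of a filled with an empty orbital are possible: which one spans the narrower gap? The gap from the HOMO of partner B to the LUMO of partner A at B3LYP-D3(BJ)/def2-SVP, 5.5 eV, is larger than the gap from the HOMO of partner A to the LUMO of partner B at B3LYP-D3(BJ)/def2-SVP, 4.8 eV.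

The drawn structures set out the rest of the task. In partner A, N8 carries the methyl group and a formal negative charge, N1 carries a formal positive charge, and C7, triple-bonded to N1, carries the trifluoromethyl group. In partner B, C5 is the carbonyl carbon, double-bonded to O3, and it bears the methyl ester group and the furan ring. Two bonds form, C7-O3 and N8-C5, and these close a ring of five atoms: C5, N8, N1, C7 and O3. O3-C5 drops to a single bond. C7-N1, drawn triple in partner A, is drawn double in the product. How far apart are the reacting atoms at the saddle point, how far has each bond changed there, and does charge pass between the partners on the way?

By bond order is meant the Wiberg bond order in the IAO basis, by charge the IAO charge, at B3LYP-D3(BJ)/def2-SVP. The transition state has a single imaginary frequency of 284i cm-1. At this point the reacting atoms form a ring of five atoms, and the calculation finds 1.99 Å for C7-O3 and 2.32 Å for N8-C5 at the transition state. The product has C7-O3 at 1.37 Å at the product end of the path and N8-C5 at 1.48 Å. The forming bonds stand at C7-O3 with a bond order of 0.30 at the transition state and N8-C5 with a bond order of 0.21. The bonds already in place carry C7-N1 with a bond order of 1.99, O3-C5 with a bond order of 1.52 and N8-N1 with a bond order of 1.49. The two forming bonds have made 25% of their change in bond order on average, and this is an early transition state.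

Which partner gives electrons on the way to this structure? Partner A has given up 0.11 e of charge at the transition state, and partner B has taken up 0.11 e of charge at the transition state. On partner A, the computed charges include C7 with a charge of -0.13 e at the reactant end of the path and C7 with a charge of 0.05 e at the transition state. The carbonyl carbon of partner B has C5 with a charge of 0.30 e at the reactant end of the path and C5 with a charge of 0.26 e at the transition state.

How many stages does the path have? Along the path the bonds change in one stage. How high is the climb to the transition state, and where does the step end? Energies are given in electronic energy at ωB97M-V/def2-TZVP//B3LYP-D3(BJ)/def2-SVP in the gas phase and a barrier is counted from the complex of the two partners, unless something else is named. The climb comes out as a barrier of 11.5 kcal/mol at ωB97M-V/def2-TZVP//B3LYP-D3(BJ)/def2-SVP in the gas phase, in electronic energy, above the complex of the two partners. Beyond the transition state the path reaches the ring product, with a -48.6 kcal/mol reaction energy at ωB97M-V/def2-TZVP//B3LYP-D3(BJ)/def2-SVP in the gas phase, in electronic energy, between the minima at the two ends of the path.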